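How high is the barrier of this step? The reaction as drawn is `N1/C(=N/S(c2ccccc2)(=O)=O)S[C@@]2(O[C@H:2](CO)[C@H:1]([C@@H]([C@H]2O)O)[O:4][C:9](C)=[O:5])C1=O>>[OH:5][C:9](=[O:4])C.c1cc(S(=O)(/N=C2/NC([C@]3(O[C:2](CO)=[CH:1][C@H](O)[C@H]3O)S2)=O)=O)ccc1`. Read left to right, the step is a loss of acetic acid from an acetate.

The reactant holds a six-membered ring with one oxygen, and its spiro carbon also belongs to a five-membered ring with sulfur and nitrogen. Outside that smaller ring, a nitrogen bears a phenylsulfonyl group. C1 carries the acetate through O4, and O5 is the carbonyl oxygen of that acetate. C2, the ring neighbour of C1, carries H2, the hydroxymethyl group and the ring oxygen. The two ring carbons between C1 and the spiro carbon each bear a hydroxyl group.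

Comparing the two sides of the reaction, one bond forms, O5-H2, and two break, O4-C1 and C2-H2. C9-O5 falls to a single bond, while C9-O4 and C1-C2 each rise to a double bond. The reactant has O4-C1 of length 1.43 Å at the start of the path and C2-H2 at 1.09 Å at the start of the path, and acetic acid has O5-H2 of length 0.98 Å at the path's product end.

How long are the three bonds at the saddle point? The computed structure has lengths of 1.27 Å for O5-H2 and 1.91 Å for O4-C1 and 1.34 Å for C2-H2 at the saddle. GFN2-xTB yielded the Wiberg bond orders. What bond orders do these three bonds carry there? The calculation finds an O5-H2 bond order of 0.40 in the transition state, with an O4-C1 bond order of 0.40 and a C2-H2 bond order of 0.41. And what of the bonds around the acetate carbon and between the two ring carbons? C9 shows a C9-O5 bond order of 1.44 beside a C9-O4 bond order of 1.44. Between the ring carbons stands a C1-C2 bond order of 1.32.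

What does this arrangement cost? The structures and energies rest on a neural network potential, OrbMol v2. The potential was built to copy ωB97M-V in def2-TZVPD. A small network trained on like steps at the potential's target DFT level corrected each electronic energy. The zero is the minimum at the start of the path, with gas-phase free energy (298 K, 1 atm, low modes after Grimme). The step has, as computed, a barrier that comes to 46.2 kcal/mol. And where do the products stand? The calculation also yields a -3.5 kcal/mol reaction energy from one end of the path to the other, where the products lie together as one complex. The barrier belongs to one starting conformer. Not drawn is a hydrogen bond at the end, from the former H2 to a hydroxyl oxygen. The correction enters the electronic energy only, and the thermal terms are the potential's own.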